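Student: How high is the barrier when formic acid and ethanol join in a single step to a carbon with three oxygens on it, and where does the transition state lie?

Here is the problem as it is set. Given is the step `O[CH:6]=[O:5].C[CH2:2][OH:7]>>C[CH2:2][O:5][CH:6](O)[OH:7]`, in which the two reactants `O=CO` and `CCO` give the one product `CCOC(O)O`. Wanted are the barrier and the position of the transition state between the two sides. On the convention: barriers are counted from the separate reactants, each as the data set optimised it on its own; unless something else is named they are given in electronic energy, in the gas phase, at B3LYP-D3/TZVP. The energies are the RGD1 data set's own, at B3LYP-D3/TZVP; the set assigned the saddle point to this reaction with a trained classifier and reports no path followed from it at a DFT level; bond orders and charges are ours, at B3LYP-D3(BJ)/def2-SVP on the data set's geometries.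

Let us begin with the drawn structures. In ethanol the methylene carbon C2 is bonded to the hydroxyl oxygen O7. In formic acid C6 carries the carbonyl oxygen O5 and a hydroxyl group. In the product C2 sits on O5, and O7, which keeps its hydrogen, sits on C6. So C2-O7 breaks, C2-O5 forms and O7-C6 forms, while C6-O5 drops to a single bond. No hydrogen changes its place. The four atoms C2, O7, C6 and O5 make up a ring of four at the saddle point, with the ethyl carbon handed from one oxygen to the other.

What would one expect from this alone? The forecaster reasoned that a saturated carbon inside so small a ring could not be approached from the rear, so that its partial bonds to both oxygens should be long and weak. It reasoned that this alkyl shift should set the barrier, and it expected the barrier to be very high. The forecaster thought that the addition of the oxygen to the carbonyl carbon should be the easier event. It therefore expected a breaking bond stretched well beyond a normal single bond, and it expected the new bond to C6 to be the shorter of the two.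

Now the geometry. The saddle point shows 1.56 Å for O7-C6 and 2.28 Å for C2-O5 and 2.17 Å for C2-O7 at the transition state. On the new bond to C6: the forecast of 1.85 Å for O7-C6 was 0.29 Å too long. On the breaking bond: the forecast of 2.05 Å for C2-O7 was 0.12 Å too short, which counts as a hit.

How far has each bond changed there? A word on the scale: bond orders are Wiberg bond orders in the IAO basis and charges are IAO charges, at B3LYP-D3(BJ)/def2-SVP on the data set's geometries. For the two bonds at C2 the calculation gives a C2-O7 bond order of 0.35 at the transition state and a C2-O5 bond order of 0.33. For the two bonds at C6 it gives an O7-C6 bond order of 0.70 and a C6-O5 bond order of 1.32. As shares of the whole change: O7-C6 stands at 72% of its change in bond order, and C2-O5 stands at 35% of its change in bond order. For the breaking bond, C2-O7 stands at 64% of its change in bond order. Over all of them, the three forming and breaking bonds have made 57% of their change in bond order on average, and the transition state is central.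

Then the energies. For the climb the calculation gives a barrier of 64.5 kcal/mol in electronic energy at B3LYP-D3/TZVP in the gas phase (above the separate reactants, each as the data set optimised it on its own). On this height: the blind forecast of 52.0 kcal/mol for the barrier in electronic energy at B3LYP-D3/TZVP in the gas phase (above the separate reactants, each as the data set optimised it on its own) was 12.5 kcal/mol too low. Between the two sides the calculation gives a -3.7 kcal/mol reaction energy in electronic energy at B3LYP-D3/TZVP in the gas phase (between the molecules of the two sides, each as the data set optimised it on its own). For the way back it gives a reverse barrier of 68.2 kcal/mol in electronic energy at B3LYP-D3/TZVP in the gas phase (above the product as the data set optimised it on its own).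

Answer: a barrier of 64.5 kcal/mol in electronic energy at B3LYP-D3/TZVP in the gas phase (above the separate reactants, each as the data set optimised it on its own); a central transition state. A second calculation, at the more reliable ωB97M-V/def2-TZVP//B3LYP-D3(BJ)/def2-SVP and with each molecule at its lowest located minimum, gives this step a forward barrier of 71.8 kcal/mol.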